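`COC(=O)[C:7](CO)=[CH2:10].C[C:2](=[O:1])[O:3][OH:8]>>COC(=O)[C@:7]1(CO)[CH2:10][O:8]1.C[C:2]([OH:1])=[O:3]`

`COC(=O)[C:7](CO)=[CH2:10].FC(F)(F)[C:2](=[O:1])[O:3][OH:8]>>COC(=O)[C@:7]1(CO)[CH2:10][O:8]1.FC(F)(F)[C:2]([OH:1])=[O:3]`

As drawn, from left to right, either reaction is an epoxidation of an alkene by a peracid (the Prilezhaev reaction).

The methyl member and the trifluoromethyl member share one alkene: a methyl ester of acrylic acid, with a hydroxymethyl group beside the ester group on C7. C7 is double-bonded to C10, a methylene end. Each member also has a peracid, and its reacting chain is drawn alike in both: C2 carries a doubly bonded O1 and a singly bonded O3, O3 is bonded to O8, and O8 carries H8.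

Three bonds form in both members: C10-O8 and C7-O8 put O8 on the alkene, and H8-O1 puts the hydrogen on the carbonyl oxygen of the peracid. Two bonds break: O8-H8 and O8-O3. As drawn, C10-C7 drops to a single bond, C2-O1 drops to a single bond, and O3-C2 rises to a double bond.

The one change is the group on C2: a methyl group in the methyl member, a trifluoromethyl group in the trifluoromethyl member. As drawn, C2 neither makes nor breaks a bond, and the group stays on it. C2 stands next to O1 and O3, and each of those gains or loses a bond.

The alkene ends as an epoxide, a three-membered ring of two carbons and one oxygen, with the ester and hydroxymethyl groups on one ring carbon. The peracid ends as its carboxylic acid: acetic acid in the methyl member, trifluoroacetic acid in the trifluoromethyl member.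

Every barrier below is an electronic energy at B3LYP-D3(BJ)/def2-SVP; each structure is the one optimised in the gas phase, and the solvent model is laid on it by a single point; both members' barriers are counted from the separated molecules; which barrier is the lower is said only for gaps over 1.0 kcal/mol.

In the gas phase, the methyl member has a barrier of 9.3 kcal/mol and the trifluoromethyl member one of 5.8 kcal/mol; between the two lies a gap of 3.5 kcal/mol, the trifluoromethyl member being the lower.

The methyl member comes to a barrier of 10.2 kcal/mol in a conductor-like polarizable continuum model of toluene, the trifluoromethyl member to one of 6.2 kcal/mol; the gap is 4.0 kcal/mol, and the lower barrier is the trifluoromethyl member's.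

The change from the gas phase to the conductor-like model of toluene moves the methyl member's barrier by +0.9 kcal/mol and the trifluoromethyl member's by +0.4 kcal/mol; the gap, the trifluoromethyl member's barrier less the methyl member's, goes from -3.5 kcal/mol to -4.0 kcal/mol: a move of 0.5 kcal/mol.

Across 549 counted pairs of 402 reactions in this class, a single barrier moves by a median of 0.8 kcal/mol, the gap of a pair by a median of 0.3 kcal/mol, signs left aside; eight of ten gaps keep within 0.7 kcal/mol; 388 of the pairs have a gap that is called in the gas phase: in the conductor-like model of toluene the order is kept in 357 of these, turned round in none and too close to call in 31; this pair is among those counted.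

Where a further pair of the class comes in, the estimate of the gap in the conductor-like model of toluene is the gap in the gas phase, to within 0.7 kcal/mol in eight cases of ten; the barriers themselves move at least twice as far: 0.8 kcal/mol in the median against 0.3 kcal/mol; the 0.7 kcal/mol comes from the spread of the gaps' moves and holds nothing of the error of the continuum model.

This pair's gap moves by 0.5 kcal/mol, within the 0.7 kcal/mol that eight of ten keep; the order of the two holds, with the trifluoromethyl member the lower in the gas phase as in the conductor-like model of toluene.

How often such an estimate holds was counted on some computed cases of the class; for further cases it may hold less often.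

Outside that comparison, on the same geometries, ωB97M-V/def2-TZVP gives gas-phase barriers of 23.0 kcal/mol for the methyl member and 18.6 kcal/mol for the trifluoromethyl member, though it may overshoot there.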